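What the forecaster could see in this case was limited to the drawn structures, the list of bonds that change, the level and the medium. It could read off which atoms join and which groups sit where. It could see no length, no orbital energy and no barrier from the calculation. The step as drawn is `N#CC/[CH:9]=[S+:2]/[O-:4].CC[C:7]#[C:6]C(=O)OC>>CC[C:7]1=[C:6](C(=O)OC)[O:4][S:2][C@@H:9]1CC#N`. As drawn, from left to right, this step is a 1,3-dipolar cycloaddition of a sulfine (a thiocarbonyl oxide) to an alkyne. Partner A is `N#CC/[CH:9]=[S+:2]/[O-:4]`, which bears S2, O4 and C9, and partner B is `CC[C:7]#[C:6]C(=O)OC`, which bears C6 and C7. The ester group stands on C6, the ethyl group on C7 and the cyanomethyl group on C9. Two bonds form, C9-C7 and O4-C6, and the product holds a ring of five atoms: C9, C7, C6, O4 and S2.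

The forecaster reasoned that the sulfine should be polarised with C9 as its nucleophilic end. It thought that O4 would be the less reactive end. The forecaster argued that the ester on C6 should make C7 the electrophilic site. It expected the cyanomethyl group to temper the nucleophilicity of C9 only slightly. The forecaster concluded that these patterns should agree, and that the C9-C7 distance should be noticeably the shorter of the two new distances at the transition state. On the energy, the forecaster thought that the stiff linear alkyne and the sulfine as a dipole should count against the reaction; the ester was expected to count for it. The forecaster judged that this balance should settle the height of the barrier. It pictured both new bonds partly formed with the ring still open, and it thought that such a transition state should be central.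

In the calculation the path runs in one stage, and the saddle point has a single imaginary frequency of 368i cm-1. Of the stretching of the two forming bonds in the imaginary mode, C9-C7 makes up 63%. Of the stretching of the two forming bonds in the imaginary mode, O4-C6 makes up 37%. The optimised saddle point has C9-C7 at 2.17 Å at the transition state. The forecast of 2.15 Å for C9-C7 is 0.02 Å shorter than the calculated value and counts as a hit. On the oxygen side of the ring, the same structure has O4-C6 at 2.22 Å. The forecast of 2.45 Å for O4-C6 is 0.23 Å longer than the calculated value. For comparison, the closed ring has C9-C7 at 1.52 Å at the product end of the path and O4-C6 at 1.36 Å.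

How far have the bonds come at this point? By bond order is meant the Wiberg bond order in the IAO basis, by charge the IAO charge, at B3LYP-D3(BJ)/def2-SVP. The two new contacts show C9-C7 with a bond order of 0.37 at the transition state and O4-C6 with a bond order of 0.25. The remaining bonds of the ring show C9-S2 with a bond order of 1.32, C7-C6 with a bond order of 2.38 and S2-O4 with a bond order of 1.20. C9-C7 stands at 37% of its change in bond order, and O4-C6 stands at 24% of its change in bond order. On average the two forming bonds stand at 31% of their change in bond order. The blind forecast that the transition state would be central does not hold: the saddle point is early.

The energies remain. Unless something else is named, an energy here is an electronic energy at ωB97M-V/def2-TZVP on geometries from B3LYP-D3(BJ)/def2-SVP in the gas phase, and a barrier is counted from the separated molecules. The frontier orbitals of partner A are the HOMO of partner A at -7.5 eV at B3LYP-D3(BJ)/def2-SVP and the LUMO of partner A at -2.7 eV at B3LYP-D3(BJ)/def2-SVP. Those of partner B are the HOMO of partner B at -7.4 eV at B3LYP-D3(BJ)/def2-SVP and the LUMO of partner B at -1.0 eV at B3LYP-D3(BJ)/def2-SVP. The gap from the HOMO of partner B to the LUMO of partner A at B3LYP-D3(BJ)/def2-SVP, 4.6 eV, is smaller than the gap from the HOMO of partner A to the LUMO of partner B at B3LYP-D3(BJ)/def2-SVP, 6.5 eV. Bringing partner A to the saddle-point geometry costs 11.6 kcal/mol of electronic energy to distort partner A into its transition-state shape at B3LYP-D3(BJ)/def2-SVP in the gas phase. Partner B requires 11.7 kcal/mol of electronic energy to distort partner B into its transition-state shape at B3LYP-D3(BJ)/def2-SVP in the gas phase. Between the partners in these shapes the calculation finds an electronic interaction energy of -12.9 kcal/mol between the two distorted partners at the transition state at B3LYP-D3(BJ)/def2-SVP in the gas phase. Across the whole step, from one side of the reaction to the other, stands a reaction energy in electronic energy between the separate, relaxed molecules of the two sides at ωB97M-V/def2-TZVP//B3LYP-D3(BJ)/def2-SVP in the gas phase that comes to -55.1 kcal/mol. A first value for the climb is a barrier in electronic energy above the separated molecules at B3LYP-D3(BJ)/def2-SVP in the gas phase that comes to 10.5 kcal/mol. The second value for the climb is a barrier in electronic energy above the separated molecules at ωB97M-V/def2-TZVP//B3LYP-D3(BJ)/def2-SVP in the gas phase that comes to 20.8 kcal/mol. The blind forecast of 17.0 kcal/mol for the barrier in electronic energy above the separated molecules at ωB97M-V/def2-TZVP//B3LYP-D3(BJ)/def2-SVP in the gas phase lies 3.8 kcal/mol under the calculated value.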